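`COC(OC)[C-:9]([C:5](C)=[CH2:2])[N+:6](C)=[CH2:8]`

A: Put a pentafluorophenyl group on C9 in place of dimethoxymethyl: what happens to the barrier for closing C8-C2?

B: Let me see the two steps, drawn out with their labels.

A: The dimethoxymethyl member is `COC(OC)[C-:9]([C:5](C)=[CH2:2])[N+:6](C)=[CH2:8]>>COC(OC)[C:9]1=[C:5](C)[CH2:2][CH2:8][N:6]1C`, and the pentafluorophenyl member is `C[C:5](=[CH2:2])[C-:9](c1c(F)c(F)c(F)c(F)c1F)[N+:6](C)=[CH2:8]>>C[C:5]1=[C:9](c2c(F)c(F)c(F)c(F)c2F)[N:6](C)[CH2:8][CH2:2]1`. In both reactants C9 carries the formal negative charge and N6 the formal positive one. C2 is the methylene end of the double bond to C5, and C8 is the methylene end of the double bond to N6. C8-C2 forms. The product has a five-membered ring with a nitrogen in it.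

B: And where does the varied group stand relative to those atoms?

A: On C9, which is bonded to C5 and to N6. C9 is neither end of the new bond. As drawn, though, C9-C5 rises to a double bond, while N6-C8 drops to a single bond and C5-C2 drops to a single bond. The group therefore stands on an atom that gains a bond, next to the two atoms that carry the ends of C8-C2.

B: Then two things are open. Does the swap on C9 touch the barrier, and in which direction? And does anything reach the new bond, two atoms away from the group?

A: Take the energies now. Throughout, the level is ωB97M-V/def2-TZVP//B3LYP-D3(BJ)/def2-SVP in the gas phase, the energies are given in electronic energy and a barrier is counted from the reactant at its lowest located minimum, unless something else is named. From the dimethoxymethyl member to the pentafluorophenyl member the barrier in electronic energy above the reactant at its lowest located minimum at ωB97M-V/def2-TZVP//B3LYP-D3(BJ)/def2-SVP in the gas phase goes up by 2.6 kcal/mol, from 7.1 kcal/mol to 9.7 kcal/mol.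

B: Now the transition states. How far has C8-C2 come in each member, and what charge sits on each of its two ends?

A: For these questions, by bond order is meant the Wiberg bond order in the IAO basis, by charge the IAO charge, at B3LYP-D3(BJ)/def2-SVP. In the calculation, the two members are about the same in the share of its change in bond order that C8-C2 has made, the charge on C8 and the charge on C2, all at the transition state.

B: And the position of the saddle point along each path?

A: On that point, the transition state is early in both members.

B: Where does each step end, once the ring has closed?

A: At the far end of the path, the reaction energy in electronic energy between the reactant and the product, each at its lowest located minimum at ωB97M-V/def2-TZVP//B3LYP-D3(BJ)/def2-SVP in the gas phase for the dimethoxymethyl member, -49.6 kcal/mol, is lower than that for the pentafluorophenyl member, -47.6 kcal/mol.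

B: One last check: the two barriers taken from the calculation that produced the geometries.

A: There, the barrier in electronic energy above the reactant at its lowest located minimum at B3LYP-D3(BJ)/def2-SVP in the gas phase for the pentafluorophenyl member, 11.2 kcal/mol, is higher than that for the dimethoxymethyl member, 7.5 kcal/mol.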